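As drawn in `[CH2:1]=[N+:2]=[N-:6].FC(F)(F)Oc1ccc([C:8]#[N:9])cc1>>FC(F)(F)Oc1ccc([C:8]2=[N:9][N:6]=[N:2][CH2:1]2)cc1`, C8 is bonded to a benzene ring whose para position carries the trifluoromethoxy group, and N9, at the other end of the cyano group, bears no substituent. In the other reacting molecule, C1 is a methylene end bonded to N2, and N6 stands at the opposite end of a chain of three atoms. As drawn, from left to right, this step is a 1,3-dipolar cycloaddition of a diazo compound to a nitrile. Partner A is `[CH2:1]=[N+:2]=[N-:6]`, which bears C1, N2 and N6, and partner B is `[N:9]#[C:8]c1ccc(OC(F)(F)F)cc1`, which bears C8 and N9.

The drawing fixes what must change. Two bonds form, C1-C8 and N6-N9, and these close a five-membered ring of C1, N2, N6, N9 and C8. C8-N9, a triple bond on the left, drops to a double bond on the right, and C1-N2 drops to a single bond. N2-N6 is drawn double on both sides, and the benzene ring and the trifluoromethoxy group are drawn alike on both sides. The structures leave several matters open. How far apart do the atoms of the new bonds stand at the saddle point? How much of each bond change has happened there? Which partner gives up electrons? How high is the barrier, and where does the step end?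

In the optimised saddle point the reacting atoms form a ring of five, with C1-C8 at 2.03 Å and N6-N9 at 2.33 Å at the transition state. The path closes with C1-C8 measuring 1.50 Å at the product end of the path and N6-N9 measuring 1.44 Å. The charges are IAO charges and the bond orders are of Wiberg's kind, in the IAO basis, at B3LYP-D3(BJ)/def2-SVP. How far has each new bond come on that measure? The bond order of N6-N9 at the transition state, 0.26, is smaller than that of C1-C8, 0.43. C1-C8 has covered 42% of the way to its product bond order at the transition state, and N6-N9 has covered 24% of the way to its product bond order. On average the two forming bonds stand at 33% of their change in bond order, and the saddle point has a synchronicity of 0.73 at the transition state. Among the bonds already drawn in the two partners, the calculation has a C1-N2 bond order of 1.22 at the transition state, a C8-N9 bond order of 2.44 and an N2-N6 bond order of 2.39. Along the path the bonds change in one stage, and this is an early transition state.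

Now the direction of charge flow. Partner A has given up 0.20 e of charge at the transition state, and partner B has taken up 0.20 e of charge at the transition state. At the terminal nitrogen of partner A, the calculation pairs N6 with a charge of -0.15 e at the reactant end of the path with N6 with a charge of 0.01 e at the transition state.

There remains the height of the climb. Unless something else is named, an energy here is an electronic energy at ωB97M-V/def2-TZVP on geometries from B3LYP-D3(BJ)/def2-SVP in the gas phase, and a barrier is counted from the complex of the two partners. The calculation gives a 25.0 kcal/mol barrier in electronic energy above the complex of the two partners at ωB97M-V/def2-TZVP//B3LYP-D3(BJ)/def2-SVP in the gas phase. Where does the step end? The five-membered ring lies at the close of the path, with a reaction energy in electronic energy between the minima at the two ends of the path at ωB97M-V/def2-TZVP//B3LYP-D3(BJ)/def2-SVP in the gas phase that comes to -13.4 kcal/mol.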